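A: I have this step drawn as `C[C@@H:7]1[CH:6]=[C:8](OC(F)(F)F)[O:9]1>>C/[CH:7]=[CH:6]/[C:8](OC(F)(F)F)=[O:9]`, so how do I think through what the ring does on its way to the open chain?

B: How far has the O9-C7 bond stretched by the time the molecule reaches the transition state? Let us work toward that from the drawing, since the drawing alone tells us which bonds are involved.

As drawn, from left to right, this step is a four-electron ring opening of a 2H-oxete.

The reactant contains a four-membered ring. Walk around it and you meet O9, C7, C6 and C8. C7 carries a methyl group and a hydrogen, C6 carries a hydrogen, and C8 carries the trifluoromethoxy group, with O9 also attached to it. Now compare the two sides of the arrow. O9-C7 breaks, and no new bond forms anywhere. O9-C8 rises to a double bond, which gives the ester group of the product. C6-C7 rises to a double bond as well. C8-C6 drops to a single bond.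

That leaves several open questions. Do these four changes happen along one continuous path, or is there a stopping place in between? How far has each bond travelled at the saddle point? Does charge gather at either end of the breaking bond? And how high is the climb?

Take the path itself. Along the path the bonds change in one stage.

For the bonds we need one convention. By bond order is meant the Wiberg bond order in the IAO basis, by charge the IAO charge, at B3LYP-D3(BJ)/def2-SVP.

Begin with the breaking bond in the ring: the optimised reactant has O9-C7 measuring 1.50 Å at the reactant end of the path, and next comes O9-C7 measuring 1.96 Å at the transition state. The same saddle point shows O9-C7 with a bond order of 0.48. O9-C7 stands at 47% of its change in bond order.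

What about the other three bonds at that point? The calculation shows O9-C8 with a bond order of 1.34, C6-C7 with a bond order of 1.21 and C8-C6 with a bond order of 1.46.

Where does this structure lie between reactant and product? The transition state is central.

Now look at the two ends of the breaking bond. The oxygen end carries -0.38 e on O9 at the reactant end of the path, and then -0.46 e on O9 at the transition state. The carbon end carries 0.13 e on C7 at the reactant end of the path, and then 0.14 e on C7 at the transition state.

That brings us to the height of the climb. The level is ωB97M-V/def2-TZVP//B3LYP-D3(BJ)/def2-SVP in the gas phase and the energies are given in electronic energy, unless something else is named; a barrier is counted from the minimum at the reactant end of the path. To open, the ring must pass a 19.6 kcal/mol barrier in electronic energy above the minimum at the reactant end of the path at ωB97M-V/def2-TZVP//B3LYP-D3(BJ)/def2-SVP in the gas phase.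

Does a surrounding continuum alter that picture? Going from the gas phase to a conductor-like polarizable continuum model of acetonitrile at B3LYP-D3(BJ)/def2-SVP, in electronic energy, lowers the barrier, counted from the reactant at its lowest located minimum, by 2.3 kcal/mol.

Finally, where does the step end? The open-chain product `C/C=C/C(=O)OC(F)(F)F` stands at a reaction energy of -38.7 kcal/mol in electronic energy between the minima at the two ends of the path at ωB97M-V/def2-TZVP//B3LYP-D3(BJ)/def2-SVP in the gas phase.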